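Start with the groups on the drawing of `C/[CH:9]=[N:2]/O.N[CH2:6][NH2:5]>>[H]/[N:5]=[CH:6]/N.C[CH2:9][NH:2]O`: C9 carries a methyl group and one hydrogen, N2 carries a hydroxyl group, and C6 carries a second amino group beside N5. In this step, as in every member of its class, a carbon-hydrogen bond forms, a hydrogen-nitrogen bond forms, a carbon-hydrogen bond breaks, a hydrogen-nitrogen bond breaks, a carbon-nitrogen single bond becomes a double bond and a carbon-nitrogen double bond becomes a single bond; the members are steps that start from two molecules, all from a public data set and recomputed here. Membership goes by the changing bonds and by which of them share an atom, not by what else the molecules bear; the largest member has 9 non-hydrogen atoms. The molecule on the left, acetaldehyde oxime, has its double bond between C9 and N2. Its partner, methanediamine, is saturated: C6 is a methylene carbon holding two amino groups, with H6 one of its two hydrogens, and N5 is the nitrogen of one amino group, with H5 one of its two hydrogens. The diamine gives up two hydrogens and the oxime takes them on. C6-H6 breaks and H6-C9 forms; N5-H5 breaks and H5-N2 forms. C6-N5 rises to a double bond and C9-N2 drops to a single bond. At the saddle point the reacting atoms C6, H6, C9, N2, H5 and N5 form a ring of six atoms. One product is formamidine, in which C6 bears one hydrogen and an amino group and is doubly bonded to N5, which bears one hydrogen. The other is ethylhydroxylamine, in which C9 is a methylene carbon of the new ethyl group and N2 bears the former H5. Electronic energies in the gas phase, barriers from the separated molecules; both levels on geometries from B3LYP-D3(BJ)/def2-SVP. This step's barrier is 40.5 kcal/mol at M06-2X/def2-TZVP and 41.4 kcal/mol at ωB97M-V/def2-TZVP: it moves by +0.9 kcal/mol. Its class, 33 steps computed alike, has a median of +0.9 kcal/mol for that change, with eight of ten from -0.1 kcal/mol to +1.4 kcal/mol: this step lies inside that span. The class's median move, +0.9 kcal/mol, is smaller than the allowance, so it is the allowance that counts; take the barrier at M06-2X/def2-TZVP of a next step computed alike and add the median of its class; the barrier at ωB97M-V/def2-TZVP should lie within 1.0 kcal/mol of that: eight of ten or more of the counted steps lay inside. With nothing added this step's barriers at M06-2X/def2-TZVP and at ωB97M-V/def2-TZVP lie 0.9 kcal/mol apart; adding the median gives 41.4 kcal/mol and leaves 0.0 kcal/mol: within the allowance. This step belongs to the 33 steps counted.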